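On seeing the two structures, the forecaster thought first of what the ring would give up. The step in question is `O=c1o[cH:7][cH:2][cH:4][cH:3]1.CO/[CH:6]=[CH:5]/C#N>>CO[C@@H:6]1[C@@H:7]2OC(=O)[C@@H:3]([CH:4]=[CH:2]2)[C@H:5]1C#N`.

As drawn, from left to right, this step is a Diels-Alder reaction of a 2-pyrone with an alkene.

Partner A is `O=c1[cH:3][cH:4][cH:2][cH:7]o1`, which bears C2, C3, C4 and C7, and partner B is `CO/[CH:6]=[CH:5]/C#N`, which bears C5 and C6. Partner A is a six-membered ring. Its ring oxygen is bonded to C7 and to the carbonyl carbon, and C3 is bonded to that same carbonyl carbon. C7, C2, C4 and C3 run as a chain of four carbons. In partner B, C6 bears the methoxy group and C5 bears the cyano group. Two bonds form, C3-C5 and C7-C6. C4-C2 rises to a double bond, and C3-C4, C7-C2 and C5-C6 drop to single bonds.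

How hard should this be? The forecaster reasoned that partner A would be a poor diene. Its conjugation through the lactone was thought to be stabilising, and the forecaster argued that breaking it would cost energy. The forecaster expected the methoxy and cyano groups of partner B to cancel in part. That should leave neither direction of electron demand strongly favoured. The forecaster concluded that the barrier should stand above that of a simple diene addition.

What should the saddle point look like? The forecaster reasoned that C3 and C5 would be the comparatively electron-rich ends, while it thought C7 and C6 would both be electrophilic. The forecaster inferred that the two contacts would be only moderately unequal. The forecaster expected the shorter contact at C3-C5, with the small cyano group there. It expected the longer contact at C7-C6, which would carry the methoxy group beside the ring oxygen. The forecaster judged that the saddle would sit roughly midway between reactant and product.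

How long are the two contacts in the calculation? The optimised saddle point has a C3-C5 distance of 2.20 Å at the transition state, and the path ends at a C3-C5 distance of 1.57 Å at the product end of the path. The blind forecast of 2.15 Å for C3-C5 at the transition state turned out 0.05 Å too short, which counts as a hit.

The other contact comes next, with a C7-C6 distance of 2.04 Å and then a C7-C6 distance of 1.55 Å at the product end of the path. The blind forecast of 2.32 Å for C7-C6 at the transition state turned out 0.28 Å too long. Side by side, C7-C6 at the transition state, 2.04 Å, is shorter than C3-C5, 2.20 Å. The forecaster's guess that C3-C5 would be the shorter contact does not hold.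

The bond orders are of Wiberg's kind, in the IAO basis and the charges are IAO charges, at B3LYP-D3(BJ)/def2-SVP. How far, then, have the bonds come at the saddle point? The computed structure has a bond order of 0.40 for C3-C5 at the transition state and a bond order of 0.48 for C7-C6. Among the bonds of the ring and the alkene it has a bond order of 1.55 for C4-C2, a bond order of 1.30 for C3-C4 and a bond order of 1.26 for C5-C6. C3-C5 stands at 43% of its change in bond order, and C7-C6 stands at 50% of its change in bond order. On average the two forming bonds stand at 46% of their change in bond order. The blind forecast that the transition state would be central holds: the transition state is central. As for the course of the path, along the path the bonds change in one stage.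

What does it cost to bring the partners into that shape? The setting, unless another is named: free energy (harmonic, 1 atm), ωB97M-V/def2-TZVP//B3LYP-D3(BJ)/def2-SVP, the gas phase, with a barrier measured from the complex of the two partners. Each partner pays for its new geometry, and the electronic distortion energy of partner B at B3LYP-D3(BJ)/def2-SVP in the gas phase, 18.4 kcal/mol, is smaller than that of partner A, 28.9 kcal/mol. The balance also holds an electronic interaction energy of -24.2 kcal/mol between the two distorted partners at the transition state at B3LYP-D3(BJ)/def2-SVP in the gas phase.

How does the step end? The calculation places it at a reaction energy of -4.6 kcal/mol at ωB97M-V/def2-TZVP//B3LYP-D3(BJ)/def2-SVP in the gas phase, in free energy (harmonic, 1 atm), between the minima at the two ends of the path.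

That leaves the height of the saddle itself. On the geometries optimised at B3LYP-D3(BJ)/def2-SVP, the saddle point's and those of the minima on both sides, the barrier in free energy (harmonic, 1 atm) above the complex of the two partners in the gas phase comes to 36.9 kcal/mol at B3LYP-D3(BJ)/def2-SVP, 39.3 kcal/mol at B3LYP-D3(BJ)/def2-TZVP, 35.7 kcal/mol at M06-2X/6-31G(d), 38.8 kcal/mol at ωB97X-D/def2-SVP and 38.4 kcal/mol at ωB97M-V/def2-TZVP. The blind forecast of 30.0 kcal/mol for the barrier in free energy (harmonic, 1 atm) above the complex of the two partners at ωB97M-V/def2-TZVP//B3LYP-D3(BJ)/def2-SVP in the gas phase turned out 8.4 kcal/mol too low.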